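`Fc1ccc([N:1]=[N+:2]=[N-:9])cc1.CO/[CH:4]=[CH:6]/C`

Five atoms make the ring I must follow: N1, N2 and N9 of the azide, C4 and C6 of the alkene. I write the step down now: `Fc1ccc([N:1]=[N+:2]=[N-:9])cc1.CO/[CH:4]=[CH:6]/C>>CO[C@@H:4]1[N:1](c2ccc(F)cc2)[N:2]=[N:9][C@H:6]1C`.

The step drawn here, read from left to right, is a 1,3-dipolar cycloaddition of an azide to an alkene.

I take the azide. Its chain runs N1, N2, N9. N1 is joined to the aromatic ring, and that ring carries a fluorine atom para to N1. N2 bears the formal plus charge and N9 the formal minus charge. Now the alkene. C4 carries the methoxy group, C6 carries the methyl group, and each carries one hydrogen.

The product comes next: `CO[C@@H:4]1[N:1](c2ccc(F)cc2)[N:2]=[N:9][C@H:6]1C`. I walk round its ring: N1, N2, N9, C6, C4, and back to N1. That ring has five members. The aromatic ring stays on N1, the methoxy group stays on C4 and the methyl group stays on C6. C4 and C6 are stereocentres in the product.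

Then the bonds. The bond orders are of Wiberg's kind, in the IAO basis. N1-C4 forms. N9-C6 forms. N1-N2 drops to a single bond. C4-C6 drops to a single bond.

Two things are open for me: the height and place of the top, and the order of the two new bonds. I need one convention for the energies. What follows is electronic energy at B3LYP-D3(BJ)/def2-SVP in the gas phase, with each barrier counted from the complex of the two partners, wherever nothing else is named.

I fix my eyes on N1-C4 and N9-C6. Once 3% of the stretch of the path in which the bonds change lies behind, the electronic energy at B3LYP-D3(BJ)/def2-SVP in the gas phase has come to 13.0 kcal/mol above the complex of the two partners; N1-C4 measures 2.54 Å (bond order 0.05), N9-C6 measures 2.56 Å (0.07).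

How high is the top of the climb? The calculation gives a 19.9 kcal/mol barrier at B3LYP-D3(BJ)/def2-SVP in the gas phase, in electronic energy, above the complex of the two partners. Beside it stands a 24.8 kcal/mol barrier at ωB97M-V/def2-TZVP//B3LYP-D3(BJ)/def2-SVP in the gas phase, in electronic energy, above the complex of the two partners.

Where does the transition state lie? 37% of the stretch of the path in which the bonds change lies before the transition state. The two forming bonds have made 33% of their change in bond order at the transition state, on average: by that measure (under 40% early, over 60% late) it is early; where it lies on the way, in per cent of the stretch, is another measure.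

Do N1-C4 and N9-C6 change together, or one after the other? Along the path N1-C4 lags behind N9-C6. I put a mark on each of the two bonds, N9-C6 and N1-C4. N9-C6 reaches half of its change at 42% of the stretch of the path in which the bonds change, and N1-C4 reaches half of its change at 63% of that stretch. The path has a single stage.

I return to N1-C4 and N9-C6. Once 99% of the stretch of the path in which the bonds change lies behind, the electronic energy at B3LYP-D3(BJ)/def2-SVP in the gas phase has come to 9.1 kcal/mol below the complex of the two partners; N1-C4 measures 1.60 Å (bond order 0.86), N9-C6 measures 1.48 Å (0.97). From the point at 99% of that stretch the energy has 13.5 kcal/mol yet to fall to the minimum at the product end of the path. The whole step carries a -22.6 kcal/mol reaction energy at B3LYP-D3(BJ)/def2-SVP in the gas phase, in electronic energy, between the minima at the two ends of the path.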